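`O=[N+]([O-])c1ccc(-[n:2]2[n:3][n:9][c:4](-c3ccccc3)[n:8]2)cc1`

On the left of the drawn step stands a five-membered ring of four nitrogens and one carbon. N2 carries a para-nitrophenyl group, C4 carries a phenyl group, and N8 is bonded to both of these ring atoms, while N3 and N9 complete the ring and bear no substituent. The reaction as drawn is `O=[N+]([O-])c1ccc(-[n:2]2[n:3][n:9][c:4](-c3ccccc3)[n:8]2)cc1>>O=[N+]([O-])c1ccc([N-:2][N+:8]#[C:4]c2ccccc2)cc1.[N:3]#[N:9]`. The step drawn here, read from left to right, is a loss of dinitrogen from a 2,5-disubstituted tetrazole to a nitrile imine. Two bonds break, C4-N9 and N2-N3, and the pair N3 and N9 leaves as dinitrogen. In the open-chain product C4-N8 is drawn as a triple bond, with a positive formal charge on N8 and a negative one on N2; the phenyl group remains on C4 and the para-nitrophenyl group on N2.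

The saddle point and the minima on both sides were optimised at B3LYP-D3(BJ)/def2-SVP, and every other level here is a single point on those geometries. What does each of these levels do to the barrier, how high is the barrier at each, and what energy separates the two sides? What follows is electronic energy at B3LYP-D3(BJ)/def2-SVP in the gas phase wherever nothing else is named, with each barrier counted from the reactant at its lowest located minimum.

The first single point changes the basis set alone: going from B3LYP-D3(BJ)/def2-SVP to B3LYP-D3(BJ)/6-31G(d)//B3LYP-D3(BJ)/def2-SVP, in electronic energy in the gas phase, moves the barrier, counted from the reactant at its lowest located minimum, by 0.5 kcal/mol, which counts as about the same. The second changes the functional alone: going from B3LYP-D3(BJ)/def2-SVP to PBE0-D3(BJ)/def2-SVP//B3LYP-D3(BJ)/def2-SVP, in electronic energy in the gas phase, raises the barrier, counted from the reactant at its lowest located minimum, by 8.6 kcal/mol. The third brings a new functional and a new basis set: going from B3LYP-D3(BJ)/def2-SVP to M06-2X/6-311+G(d,p)//B3LYP-D3(BJ)/def2-SVP, in electronic energy in the gas phase, raises the barrier, counted from the reactant at its lowest located minimum, by 6.1 kcal/mol. The fourth keeps that basis set with another functional: going from B3LYP-D3(BJ)/def2-SVP to ωB97X-D/6-311+G(d,p)//B3LYP-D3(BJ)/def2-SVP, in electronic energy in the gas phase, raises the barrier, counted from the reactant at its lowest located minimum, by 7.8 kcal/mol. The fifth brings a functional and a basis set of its own: going from B3LYP-D3(BJ)/def2-SVP to ωB97M-V/def2-TZVP//B3LYP-D3(BJ)/def2-SVP, in electronic energy in the gas phase, raises the barrier, counted from the reactant at its lowest located minimum, by 8.7 kcal/mol.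

Now the barriers themselves, beginning from the level of the geometries. The series opens with a barrier in electronic energy above the reactant at its lowest located minimum at B3LYP-D3(BJ)/def2-SVP in the gas phase that comes to 35.7 kcal/mol. The first single point yields a barrier in electronic energy above the reactant at its lowest located minimum at B3LYP-D3(BJ)/6-31G(d)//B3LYP-D3(BJ)/def2-SVP in the gas phase that comes to 35.2 kcal/mol. The second yields a barrier in electronic energy above the reactant at its lowest located minimum at PBE0-D3(BJ)/def2-SVP//B3LYP-D3(BJ)/def2-SVP in the gas phase that comes to 44.2 kcal/mol. Next comes a barrier in electronic energy above the reactant at its lowest located minimum at M06-2X/6-311+G(d,p)//B3LYP-D3(BJ)/def2-SVP in the gas phase that comes to 41.8 kcal/mol. The fourth single point gives a barrier in electronic energy above the reactant at its lowest located minimum at ωB97X-D/6-311+G(d,p)//B3LYP-D3(BJ)/def2-SVP in the gas phase that comes to 43.5 kcal/mol. The series closes with a barrier in electronic energy above the reactant at its lowest located minimum at ωB97M-V/def2-TZVP//B3LYP-D3(BJ)/def2-SVP in the gas phase that comes to 44.4 kcal/mol.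

What separates the tetrazole from the open-chain product and dinitrogen? The calculation begins with a reaction energy in electronic energy between the separate, relaxed molecules of the two sides at B3LYP-D3(BJ)/def2-SVP in the gas phase that comes to 17.4 kcal/mol. The change of basis set alone brings a reaction energy in electronic energy between the separate, relaxed molecules of the two sides at B3LYP-D3(BJ)/6-31G(d)//B3LYP-D3(BJ)/def2-SVP in the gas phase that comes to 18.8 kcal/mol. The change of functional alone brings a reaction energy in electronic energy between the separate, relaxed molecules of the two sides at PBE0-D3(BJ)/def2-SVP//B3LYP-D3(BJ)/def2-SVP in the gas phase that comes to 26.8 kcal/mol. The third single point has a reaction energy in electronic energy between the separate, relaxed molecules of the two sides at M06-2X/6-311+G(d,p)//B3LYP-D3(BJ)/def2-SVP in the gas phase that comes to 14.8 kcal/mol. The fourth has a reaction energy in electronic energy between the separate, relaxed molecules of the two sides at ωB97X-D/6-311+G(d,p)//B3LYP-D3(BJ)/def2-SVP in the gas phase that comes to 19.0 kcal/mol. The fifth ends the series with a reaction energy in electronic energy between the separate, relaxed molecules of the two sides at ωB97M-V/def2-TZVP//B3LYP-D3(BJ)/def2-SVP in the gas phase that comes to 18.7 kcal/mol.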